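The forecaster had before it the two drawn structures, the list of bonds that change, and the level and medium of the calculation. It had no energy, no distance and no charge. The reactant is `C/[C:4](O)=[C:5](\O)[C:6](N)=[O:7]`, an open chain in which C4 bears a methyl and a hydroxyl group, C5 a second hydroxyl group, and C6 the amino group and the carbonyl oxygen O7. The product is `C[C:4]1(O)[O:7][C:6](N)=[C:5]1O`, a ring of four atoms made of C4, C5, C6 and O7. Reading one structure against the other, C4-O7 forms. C5-C4 drops to a single bond. C5-C6 rises to a double bond. C6-O7 drops to a single bond.

The forecaster reasoned that the closure would run against the energetic grain. In the forecaster's view the amide carbonyl would be given up reluctantly, and the amino group on C6 was thought to add to that reluctance. It reasoned that the two hydroxyl groups would offer no compensation in the ring. The forecaster concluded that the product should lie above the reactant and that the transition state should therefore look like the product. The forecaster inferred that the new carbon-oxygen contact would already be short at the saddle point. For the barrier, the forecaster argued that it should exceed the cost of the reaction itself by the hurdle of the reverse opening, and it expected the gas phase to push the value up further.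

Now to the calculation, beginning with geometry. The reacting atoms form a ring of four atoms at the transition state, and the path has a single stage. The saddle point carries a single imaginary frequency of 428i cm-1. The calculation gives C4-O7 measuring 2.06 Å at the transition state, to be set beside C4-O7 measuring 1.52 Å at the product end of the path. For the electronic description, bond orders are Wiberg bond orders in the IAO basis and charges are IAO charges. The calculation assigns a bond order of 0.36 for C4-O7 at the transition state, and C4-O7 has covered 42% of the way to its product bond order. Around the rest of the ring it gives a bond order of 1.06 for C5-C4, a bond order of 1.37 for C5-C6 and a bond order of 1.28 for C6-O7. The charges at the two ends of the new bond are 0.22 e on C4 at the reactant end of the path and -0.48 e on O7. At the saddle point the calculation gives 0.41 e on C4 at the transition state and -0.54 e on O7.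

The question of height remains, and for it energies are given in electronic energy at B3LYP-D3(BJ)/def2-SVP in the gas phase, unless something else is named, and a barrier is counted from the minimum at the reactant end of the path. The calculation gives a 53.8 kcal/mol barrier in electronic energy above the minimum at the reactant end of the path at B3LYP-D3(BJ)/def2-SVP in the gas phase. For the step as a whole it gives a reaction energy of 39.5 kcal/mol in electronic energy between the minima at the two ends of the path at B3LYP-D3(BJ)/def2-SVP in the gas phase.

The verdicts can be taken item by item. On the distance: the blind forecast of 1.95 Å for C4-O7 at the transition state came out 0.11 Å too short, which counts as a hit. On the place of the saddle point along the path: the blind forecast that the transition state would be late does not hold: the saddle point is central. On the height: the blind forecast of 46.0 kcal/mol for the barrier in electronic energy above the minimum at the reactant end of the path at B3LYP-D3(BJ)/def2-SVP in the gas phase came out 7.8 kcal/mol too low.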